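What happens in this step, bond by bond, and which atoms take part?

Start with what stands on the reacting atoms in the reaction as drawn: `CC[C@:6]1(C(=O)N(C)C)[CH2:2][C:8](=O)[O:1]1>>CC[C:6](C(=O)N(C)C)=[CH2:2].O=[C:8]=[O:1]`. The step drawn here, read from left to right, is a loss of carbon dioxide from a beta-lactone ([2+2] cycloreversion to an alkene).

Left of the arrow stands one molecule with a ring of four atoms. Going round the ring, you meet O1, C6, C2 and C8, and then O1 again. C6 carries no hydrogen: beyond its two ring bonds, to O1 and C2, it bears an ethyl group and a dimethylamide group, and the carbonyl carbon of that group is attached directly to C6. The configuration at C6 is drawn as defined. C2 is a methylene carbon with two hydrogens and no other substituent, and it lies between C6 and C8. C8 is a carbonyl carbon: it holds a doubly bonded oxygen outside the ring, beside its single bonds to C2 and O1. O1 is the ring oxygen, singly bonded to C6 and C8, with nothing else on it. The nitrogen of the dimethylamide group carries its two methyl groups, and neither this group nor the ethyl group has a bond that changes.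

Now the changes. Two ring bonds break, C2-C8 and C6-O1, and these two share no atom. The other two ring bonds remain and each gains a second bond. C2-C6 rises to a double bond, which gives the alkene `[CH2:2]=[C:6](CC)C(=O)N(C)C`: C2 is now a methylene end, and C6 bears the ethyl and dimethylamide groups and no longer has a defined configuration. O1-C8 rises to a double bond, and C8 now holds two doubly bonded oxygens in carbon dioxide, `O=C=O`.

B3LYP-D3(BJ)/def2-SVP for energies, geometries and harmonic frequencies alike, an ideal gas at 298.15 K and 1 atm; in this class one molecule passes through the saddle point, and barriers count from the reactant at its lowest located minimum. A Gibbs free energy of activation adds to the electronic barrier the changes in zero-point energy, thermal enthalpy and, times minus the temperature, entropy. The barrier goes from 34.5 kcal/mol in electronic energy to 31.7 kcal/mol in free energy: by -2.8 kcal/mol. The entropy term alone comes to -0.7 kcal/mol: a single molecule keeps its translation and nearly all its rotation on the way to the saddle point. 170 reactions counted for the class: a median correction of -2.9 kcal/mol, four in five between -3.4 kcal/mol and -2.3 kcal/mol; here it lies inside that range. A margin of 0.6 kcal/mol around the electronic barrier less 2.9 kcal/mol took in at least four in five of these reactions: keep it for a further reaction. For this reaction the median correction gives 31.6 kcal/mol, the computed barrier 31.7 kcal/mol: a gap of 0.1 kcal/mol, inside the margin.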